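Notes to self on one ring closure in four versions. Drawn for the methyl member: `C/[N+:2]([CH2-:8])=[CH:7]/C.CCO[C:6]#[CH:3]>>CCO[C:6]1=[CH:3][CH2:8][N:2](C)[C@@H:7]1C`. The three-atom partner is the chain C8, N2, C7. C8 is a methylene end with the formal minus charge, N2 carries a methyl group and the formal plus charge and is double-bonded to C7, and C7 holds one hydrogen and the group that varies. The other partner is `[CH:3]#[C:6]OCC`: C6 bears the ethoxy group, C3 bears a hydrogen, and C6-C3 is the triple bond.

Two bonds form, C7-C6 and C8-C3. The bond C8-C3 joins two carbons whose only substituents are hydrogens. In the methyl member as drawn, C6-C3 drops to a double bond and C7-N2 drops to a single bond. The product is `CCO[C:6]1=[CH:3][CH2:8][N:2](C)[C@@H:7]1C`, and its ring has five atoms: N2, C7, C6, C3 and C8. In that product C7 has four single bonds: to N2, to C6, to a hydrogen and to the group.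

The three-atom partners differ only at C7. Methyl: `[CH2-:8]/[N+:2](C)=[CH:7]\C`. Acetyl: `[CH2-:8]/[N+:2](C)=[CH:7]\[C:1](C)=[O:9]`, where C7 is bonded to C1, and C1 carries a methyl group and a double bond to O9. Vinyl: `C=C/[CH:7]=[N+:2](\[CH2-:8])C`. Ethyl: `[CH2-:8]/[N+:2](C)=[CH:7]\CC`. That makes two pairs. Methyl and ethyl put a saturated carbon on C7, while acetyl and vinyl put a carbon there that is itself part of a double bond, to oxygen in one and to carbon in the other. Each group sits directly on a reacting atom, at the end where C7-C6 forms, and the alkyne partner stays the same throughout. At the transition state the reacting atoms form a ring of five atoms in the methyl, vinyl and ethyl members, and the acetyl member's transition state is s-cis.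

What would one predict from the drawings alone? The forecaster reasoned that the ethoxy group made the alkyne electron-rich and that an electron-poor dipole would suit it best. It reasoned that the barrier should depend on how well the group on C7 lowered the accepting orbital of the dipole and how much it obstructed the forming bond. The forecaster expected that the acetyl member would have the lowest barrier because its carbonyl would conjugate with the dipole and pull electron density out of it. The forecaster judged that the vinyl member would come next because it would also conjugate, though less strongly than a carbonyl. The forecaster expected that methyl and ethyl would sit above both because they offered no orbital help and donated electrons mildly. It reasoned that ethyl would lie slightly above methyl because the larger group would add a small cost next to the ethoxy-bearing carbon.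

Time for numbers. Unless something else is named, barriers are counted from the separated molecules and given in electronic energy, in the gas phase, at ωB97M-V/def2-TZVP//B3LYP-D3(BJ)/def2-SVP. Now the barriers of the four. The blind forecast that the barriers would rise in the order the acetyl member, the vinyl member, the methyl member and the ethyl member does not hold: in rising order of the barrier in electronic energy above the separated molecules at ωB97M-V/def2-TZVP//B3LYP-D3(BJ)/def2-SVP in the gas phase: the vinyl member, 0.9 kcal/mol, and the ethyl member, 1.3 kcal/mol, and the methyl member, 1.3 kcal/mol, about the same; the acetyl member, 5.0 kcal/mol. Across the series that leaves a range of 4.1 kcal/mol between the lowest and the highest value of the barrier in electronic energy above the separated molecules at ωB97M-V/def2-TZVP//B3LYP-D3(BJ)/def2-SVP in the gas phase in the series.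

What else changes from member to member? Start with the overall energy change of the step. In rising order of the reaction energy in electronic energy between the separate, relaxed molecules of the two sides at ωB97M-V/def2-TZVP//B3LYP-D3(BJ)/def2-SVP in the gas phase: the ethyl member, -97.2 kcal/mol; the methyl member, -96.1 kcal/mol; the vinyl member, -92.2 kcal/mol; the acetyl member, -81.5 kcal/mol.

Now the geometry of the saddle point, beginning with the bond that closes on the methylene end. In rising order of the length of C8-C3 at the transition state: the acetyl member, 2.43 Å; the vinyl member, 2.50 Å; the methyl member, 2.73 Å, and the ethyl member, 2.75 Å, about the same. The other new bond sits on C7, right beside the varied group. The saturated pair shows C7-C6 measuring 2.38 Å at the transition state of the methyl member and C7-C6 measuring 2.40 Å at the transition state of the ethyl member. The pair with a double bond next to C7 shows C7-C6 measuring 2.41 Å at the transition state of the acetyl member and C7-C6 measuring 2.43 Å at the transition state of the vinyl member.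

Lengths are one view of the saddle point, and bond orders are the other. By bond order is meant the Wiberg bond order in the IAO basis, at B3LYP-D3(BJ)/def2-SVP. For the position on the path, the transition state is early in all four members. Take the methyl member: C7-C6 has covered 19% of the way to its product bond order at the transition state of the methyl member, and C8-C3 has covered 16% of the way to its product bond order. At the transition state of the methyl member, C7-C6 and C8-C3 are about equally far along. The ethyl member comes next: C7-C6 has covered 18% of the way to its product bond order at the transition state of the ethyl member, and C8-C3 has covered 15% of the way to its product bond order. At the transition state of the ethyl member, C7-C6 and C8-C3 are about equally far along. Turning to the vinyl member, C7-C6 has covered 18% of the way to its product bond order at the transition state of the vinyl member, and C8-C3 has covered 21% of the way to its product bond order. C8-C3 and C7-C6 are about equally far along at the transition state of the vinyl member. That leaves the acetyl member, where C7-C6 has covered 20% of the way to its product bond order at the transition state of the acetyl member, and C8-C3 has covered 23% of the way to its product bond order. At the transition state of the acetyl member, C8-C3 and C7-C6 are about equally far along.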